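`Cl[c:8]1o[cH:5][cH:1][cH:6]1.Fc1cccc([CH:2]=[O:4])c1`

What does exchanging the methoxy group on C8 for a chloro group do to the barrier and to the transition state when a substituted furan adds across the carbon-oxygen double bond of an aldehyde? The ring in which the bonds change has six atoms: C8, C6, C1 and C5 of the furan, then O4 and C2 of the aldehyde. The chloro member is drawn as `Cl[c:8]1o[cH:5][cH:1][cH:6]1.Fc1cccc([CH:2]=[O:4])c1>>Fc1cccc([C@@H:2]2[C@@:8]3(Cl)O[C@H:5]([CH:1]=[CH:6]3)[O:4]2)c1`, and the methoxy member as `CO[c:8]1o[cH:5][cH:1][cH:6]1.Fc1cccc([CH:2]=[O:4])c1>>CO[C@:8]12O[C@H:5]([CH:1]=[CH:6]1)[O:4][C@@H:2]2c1cccc(F)c1`. The furan of the chloro member is `Cl[c:8]1o[cH:5][cH:1][cH:6]1`, that of the methoxy member is `CO[c:8]1o[cH:5][cH:1][cH:6]1`, and both meet the same aldehyde, `Fc1cccc([CH:2]=[O:4])c1`.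

Two bonds form: C8-C2 and C5-O4. C2-O4 drops to a single bond. C8-C6 and C1-C5 drop to single bonds, and C6-C1 rises to a double bond. The varied group stands on C8, one of the two furan carbons that gain a new bond. The other such carbon, C5, carries hydrogen in both members. How high is the barrier in each member, how far have the two new bonds come at the transition state, what charge sits on the atoms of C8-C2, and where does each step end?

Take the barrier. Energies are given in electronic energy at ωB97M-V/def2-TZVP//B3LYP-D3(BJ)/def2-SVP in the gas phase and a barrier is counted from the separated molecules, unless something else is named. In the calculation, going from the methoxy member to the chloro member lowers the barrier in electronic energy above the separated molecules at ωB97M-V/def2-TZVP//B3LYP-D3(BJ)/def2-SVP in the gas phase by 1.2 kcal/mol, from 24.2 kcal/mol to 23.0 kcal/mol.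

Now the endo transition state of each member. By bond order is meant the Wiberg bond order in the IAO basis, by charge the IAO charge, at B3LYP-D3(BJ)/def2-SVP. The inquiry begins at C8-C2, the forming bond on the atom with the varied group, and passes to C5-O4, at the other end of the furan. How far has each of them come? The two members are about the same in the share of its change in bond order that C8-C2 has made, the share of its change in bond order that C5-O4 has made, the charge on C5 and the charge on O4, all at the transition state.

The atoms of C8-C2 come next. C8 carries the varied group, and at this atom the charge on C8 at the transition state of the methoxy member, 0.35 e, is more positive than that at the transition state of the chloro member, 0.13 e. At its partner C2, the aldehyde carbon, the charge on C2 at the transition state of the methoxy member, 0.09 e, is more negative than that at the transition state of the chloro member, 0.12 e. Along the path, the transition state is central in both members.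

The chloro member ends at `Fc1cccc([C@H]2O[C@H]3C=C[C@]2(Cl)O3)c1`, the methoxy member at `CO[C@]12C=C[C@H](O[C@@H]1c1cccc(F)c1)O2`. Computed for these ends, the reaction energy in electronic energy between the separate, relaxed molecules of the two sides at ωB97M-V/def2-TZVP//B3LYP-D3(BJ)/def2-SVP in the gas phase for the chloro member, 0.7 kcal/mol, is higher than that for the methoxy member, -0.4 kcal/mol.

Set beside the first pair of barriers, the barrier in electronic energy above the separated molecules at B3LYP-D3(BJ)/def2-SVP in the gas phase for the methoxy member, 22.7 kcal/mol, and that for the chloro member, 22.0 kcal/mol, are about the same.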